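Which number is "the barrier" of this step, when several are quoted for one saddle point?

The bonds to look at stand in this drawing, `C/[CH:6]=[N+:3]1/CCC(=O)[N-:1]1.[CH2:7]=[O:2]>>C[C@H:6]1[N:3]2CCC(=O)[N:1]2[O:2][CH2:7]1`: C6-C7 and N1-O2 form. Neither of the old double bonds is lost outright: C6-N3 drops to a single bond, and C7-O2 drops to a single bond. C6 carries the methyl group and N3 the formal positive charge, while N1, bonded to N3 and to the ring's carbonyl carbon, holds the formal negative charge. In the product, `C[C@@H:6]1[CH2:7][O:2][N:1]2C(=O)CC[N:3]12`, a new ring runs through C6, N3, N1, O2 and C7.

The step drawn here, read from left to right, is a 1,3-dipolar cycloaddition of an azomethine imine to a carbonyl group. This way round is one of two ways in which these two partners could add; calculation alone does not settle which way such partners take in an experiment.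

How high does the saddle point stand? How does that height move when the kind of energy changes, and when the level changes? All the numbers here belong to one and the same structure.

To place an energy at all, a convention comes in: what follows is electronic energy at ωB97M-V/def2-TZVP on geometries from B3LYP-D3(BJ)/def2-SVP in the gas phase, with each barrier counted from the separated molecules, wherever nothing else is named. Under it, the calculation gives the step an 18.6 kcal/mol barrier at ωB97M-V/def2-TZVP//B3LYP-D3(BJ)/def2-SVP in the gas phase, in electronic energy, above the separated molecules.

The walk through the kinds of energy starts with the vibrations. Zero-point energy is the vibrational energy that a molecule holds even in its lowest state. With that term included, the step shows a 21.6 kcal/mol barrier at ωB97M-V/def2-TZVP//B3LYP-D3(BJ)/def2-SVP in the gas phase, in electronic energy with zero-point energy, above the separated molecules. Enthalpy comes next, and the step stands at a 20.1 kcal/mol barrier at ωB97M-V/def2-TZVP//B3LYP-D3(BJ)/def2-SVP in the gas phase, in enthalpy, above the separated molecules. Free energy then puts the step at a 33.4 kcal/mol barrier at ωB97M-V/def2-TZVP//B3LYP-D3(BJ)/def2-SVP in the gas phase, in free energy (harmonic, 1 atm), above the separated molecules. Treated differently, the low modes give a 33.5 kcal/mol barrier at ωB97M-V/def2-TZVP//B3LYP-D3(BJ)/def2-SVP in the gas phase, in free energy (low modes after Grimme, 1 atm), above the separated molecules. The standard state remains to be changed. For the harmonic treatment the new state gives a 31.5 kcal/mol barrier at ωB97M-V/def2-TZVP//B3LYP-D3(BJ)/def2-SVP in the gas phase, in free energy (harmonic, 1 M), above the separated molecules, and for the other treatment of the low modes it gives a 31.6 kcal/mol barrier at ωB97M-V/def2-TZVP//B3LYP-D3(BJ)/def2-SVP in the gas phase, in free energy (low modes after Grimme, 1 M), above the separated molecules.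

Now keep the geometries and change only the method. With the saddle point and the minima on both sides kept as optimised at B3LYP-D3(BJ)/def2-SVP, the barrier in electronic energy above the separated molecules in the gas phase comes to 15.1 kcal/mol at B3LYP-D3(BJ)/def2-SVP, 19.2 kcal/mol at B3LYP/6-31G(d), 15.4 kcal/mol at PBE0-D3(BJ)/def2-TZVP, 18.1 kcal/mol at ωB97X-D/6-311+G(d,p) and 18.6 kcal/mol at ωB97M-V/def2-TZVP. Taking the level of the geometries as the reference, from B3LYP-D3(BJ)/def2-SVP to B3LYP/6-31G(d)//B3LYP-D3(BJ)/def2-SVP the barrier, counted from the separated molecules, rises by 4.1 kcal/mol; both barriers are in electronic energy in the gas phase. Against the same reference, from B3LYP-D3(BJ)/def2-SVP to PBE0-D3(BJ)/def2-TZVP//B3LYP-D3(BJ)/def2-SVP the barrier, counted from the separated molecules, moves by 0.3 kcal/mol: the two values count as about the same; both barriers are in electronic energy in the gas phase. The last pair runs this way: from B3LYP-D3(BJ)/def2-SVP to ωB97X-D/6-311+G(d,p)//B3LYP-D3(BJ)/def2-SVP the barrier, counted from the separated molecules, rises by 3.0 kcal/mol; both barriers are in electronic energy in the gas phase.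

Where does the step lead? The path shows a reaction energy of 22.1 kcal/mol at B3LYP-D3(BJ)/def2-SVP in the gas phase, in electronic energy, between the minima at the two ends of the path. It also shows a reaction energy of 14.8 kcal/mol at ωB97M-V/def2-TZVP//B3LYP-D3(BJ)/def2-SVP in the gas phase, in electronic energy, between the minima at the two ends of the path.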